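Note to self, read the drawing before touching any energy: `[CH:8]#[N+:3][CH2-:6].Fc1ccc(C[C:4]#[CH:2])cc1>>Fc1ccc(C[C:4]2=[CH:2][CH2:6][N:3]=[CH:8]2)cc1`. On the left, N3 carries the formal positive charge and sits between C8 and C6. C8 bears one hydrogen and a triple bond to N3. C6 is a methylene end with the formal negative charge. On the alkyne, C2 is the terminal carbon and bears one hydrogen. C4 bears a methylene that leads to a benzene ring, and fluorine sits para to that methylene. Two bonds form: C8-C4 and C6-C2. In the product C4 and C2 share a double bond, C8 and N3 share a double bond, and C6 is a ring methylene joined to N3 and C2. The product holds a five-membered ring. As drawn, from left to right, this step is a 1,3-dipolar cycloaddition of a nitrile ylide to an alkyne.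

The forecaster reasoned that the methylene would leave the alkyne unactivated. It reasoned that the fluorine should be irrelevant to the reacting centres. The forecaster expected the barrier to depend mostly on the energy needed to bend the linear ylide and the alkyne into the transition-state geometry. The forecaster reasoned that two pi bonds would be traded for two strong sigma bonds, and that the ring would keep a well-stabilised second double bond. It expected the step to run strongly downhill.

What follows is electronic energy at ωB97M-V/def2-TZVP on geometries from B3LYP-D3(BJ)/def2-SVP in the gas phase, with each barrier counted from the separated molecules, wherever nothing else is named. The calculation gives the saddle point an 8.0 kcal/mol barrier in electronic energy above the separated molecules at ωB97M-V/def2-TZVP//B3LYP-D3(BJ)/def2-SVP in the gas phase. The blind forecast of 8.0 kcal/mol for the barrier in electronic energy above the separated molecules at ωB97M-V/def2-TZVP//B3LYP-D3(BJ)/def2-SVP in the gas phase is exactly the calculated value and counts as a hit.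

Now the other kinds of energy, one at a time. With zero-point energy the step has a 9.2 kcal/mol barrier in electronic energy with zero-point energy above the separated molecules at ωB97M-V/def2-TZVP//B3LYP-D3(BJ)/def2-SVP in the gas phase. Enthalpy comes next, with an 8.7 kcal/mol barrier in enthalpy above the separated molecules at ωB97M-V/def2-TZVP//B3LYP-D3(BJ)/def2-SVP in the gas phase. Then free energy: the step carries a 20.9 kcal/mol barrier in free energy (harmonic, 1 atm) above the separated molecules at ωB97M-V/def2-TZVP//B3LYP-D3(BJ)/def2-SVP in the gas phase.

The treatment of low modes after Grimme gives each vibration an entropy between that of a harmonic oscillator and that of a free rotor, closer to the rotor the softer the vibration, while zero-point energy and enthalpy stay harmonic. Under that treatment the step carries a 21.5 kcal/mol barrier in free energy (low modes after Grimme, 1 atm) above the separated molecules at ωB97M-V/def2-TZVP//B3LYP-D3(BJ)/def2-SVP in the gas phase.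

Last switch, the standard state: the step now has a 19.0 kcal/mol barrier in free energy (harmonic, 1 M) above the separated molecules at ωB97M-V/def2-TZVP//B3LYP-D3(BJ)/def2-SVP in the gas phase. For the low-mode treatment the figure is a 19.6 kcal/mol barrier in free energy (low modes after Grimme, 1 M) above the separated molecules at ωB97M-V/def2-TZVP//B3LYP-D3(BJ)/def2-SVP in the gas phase.

Back to bare electronic energy, with the geometries kept and the method swapped. On the geometries optimised at B3LYP-D3(BJ)/def2-SVP, the saddle point's and those of the minima on both sides, the barrier in electronic energy above the separated molecules in the gas phase comes to 5.8 kcal/mol at B3LYP-D3(BJ)/def2-SVP, 8.6 kcal/mol at M06-2X/def2-TZVP, 5.7 kcal/mol at PBE0-D3(BJ)/def2-TZVP and 8.0 kcal/mol at ωB97M-V/def2-TZVP. The geometry's own method is the reference for the next two comparisons. Set against B3LYP-D3(BJ)/def2-SVP, M06-2X/def2-TZVP//B3LYP-D3(BJ)/def2-SVP raises the barrier, counted from the separated molecules, by 2.8 kcal/mol; both barriers are in electronic energy in the gas phase. Set against B3LYP-D3(BJ)/def2-SVP, PBE0-D3(BJ)/def2-TZVP//B3LYP-D3(BJ)/def2-SVP moves the barrier, counted from the separated molecules, by 0.1 kcal/mol: the two values count as about the same; both barriers are in electronic energy in the gas phase.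

Past the saddle point the ring is closed. The path ends with a reaction energy that comes to -90.5 kcal/mol in electronic energy between the minima at the two ends of the path at ωB97M-V/def2-TZVP//B3LYP-D3(BJ)/def2-SVP in the gas phase. The geometry's own method gives a reaction energy that comes to -86.5 kcal/mol in electronic energy between the minima at the two ends of the path at B3LYP-D3(BJ)/def2-SVP in the gas phase. The step also has a reaction energy that comes to -95.7 kcal/mol in electronic energy between the separate, relaxed molecules of the two sides at ωB97M-V/def2-TZVP//B3LYP-D3(BJ)/def2-SVP in the gas phase. The blind forecast of -70.0 kcal/mol for the reaction energy in electronic energy between the separate, relaxed molecules of the two sides at ωB97M-V/def2-TZVP//B3LYP-D3(BJ)/def2-SVP in the gas phase lies 25.7 kcal/mol over the calculated value.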